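I look at the whole structure first. `O=C(Nc1ccc(Cl)cc1)N1C[C@](c2ccccc2)([OH:2])[CH2:6][C@@H:5]1[C:1](=[O:3])[NH:9][c:4]1ncc(-n2ccccc2=O)c[cH:8]1` I start at the chlorine, at the far end. It sits para on a benzene ring. That ring carries a urea nitrogen with its hydrogen. The urea carbonyl leads to a second nitrogen, and that nitrogen belongs to a pyrrolidine ring. I walk round the ring. First comes a methylene. Then comes a carbon with a phenyl group and the hydroxyl oxygen O2. Then comes the methylene C6. Then comes C5, a methine bonded back to the ring nitrogen. C5 carries the carbonyl carbon C1, with O3 on it. C1 is bonded to N9. Here I stop. N9 holds H9 and C4. C4 belongs to a pyridine ring and sits between the ring nitrogen and C8. Across that ring hangs a pyridone, joined through its own nitrogen.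

The motion is a rotation about the carbon-nitrogen bond of an N-aryl amide. On the carbon end I have C5 and O3. On the nitrogen end I have H9 and C4. OrbMol v2, a neural network potential, gave the structures and energies. The drawing leaves me questions. Which group on N9 faces O3 at each end? How far do the dihedral angles travel? What happens to C1-N9 on the way? Does N9 keep its shape at the top? Does H9 keep contact with O2? Does the pyridine ring stay still? Does the pyrrolidine side stay still? What does the crossing cost?

I take the ends first. C4 and H9 trade places: C4 is on the side of O3 in the form it leaves, H9 in the form it reaches. I follow the angles. In the form it leaves the dihedral angle O3-C1-N9-H9 is about 165°, at the transition state 74°, in the form it reaches about 10°. The dihedral angle O3-C1-N9-C4 moves from about 0° through -64° at the transition state to about -160°. At the transition state both groups on N9 lean toward O3, one on each face of the carbonyl plane. Now I turn to the bonds. In the form it leaves C1-N9 is 1.36 Å, at the transition state 1.44 Å, in the form it reaches 1.38 Å. C1-O3 reads 1.20 Å at the transition state, against 1.22 Å in the form it leaves and 1.21 Å in the form it reaches. The total of the bond angles around N9 reads about 345° at the transition state, against 358° in the form it leaves and 359° in the form it reaches. Now the hydroxyl group enters my reading. In the form it leaves H9···O2 is 1.9 Å, at the transition state 2.8 Å, in the form it reaches 4.0 Å. Then I look outward. A turn about N9-C4 comes with the motion. The tilt about N9-C4, counted from flat, moves from about 40° through about 30° at the transition state to about 15°. The group joined through C1-C5 turns as well. The torsion angle O3-C1-C5-C6 moves from about 150° through -146° at the transition state to about -130°. Last come the energies.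

The zero is the start, the scale gas-phase electronic energy. The crossing carries a barrier of 11.4 kcal/mol. Only one starting conformer was followed. The end lies 1.1 kcal/mol above the start. I walked one path. A second saddle point, with the pyramid at nitrogen inverted, was not sought. I also note a return barrier of 10.3 kcal/mol. The potential learned from ωB97M-V/def2-TZVPD.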